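`Cc1ccc([C:7](=O)[O:6]/[CH:3]=[CH:5]\[CH:2]=[N:1]\C)cc1`

Both reactions share one skeleton. A nitrogen, N1, carrying a methyl group, is joined by a double bond to C2, and from C2 a chain of three carbons, C2, C5 and C3, runs to the oxygen O6 on C3. O6 is the single-bonded oxygen of an ester, and the carbonyl carbon of that ester is C7. In both reactions the carbonyl group moves across from the oxygen end of the chain to the nitrogen end: N1-C7 forms and O6-C7 breaks. Along the chain, C2-C5 rises to a double bond and C3-O6 rises to a double bond, while N1-C2 drops to a single bond and C5-C3 drops to a single bond.

One thing differs, the group on C7. In one reactant, `C/[N:1]=[CH:2]/[CH:5]=[CH:3]\[O:6][C:7](=O)c1ccc(C)cc1`, it is 4-methylphenyl; in the other, `C/[N:1]=[CH:2]/[CH:5]=[CH:3]\[O:6][C:7](=O)C[Si](C)(C)C`, it is (trimethylsilyl)methyl. C7 is the atom at which one bond forms and one breaks, and the group stands directly on it.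

That leaves plain questions for anyone planning this move. What does the swap do to the barrier? What do the two transition states look like, bond by bond? Where does each reaction end up?

What follows is electronic energy at ωB97M-V/def2-TZVP on geometries from B3LYP-D3(BJ)/def2-SVP in the gas phase wherever nothing else is named, with each barrier counted from the reactant at its lowest located minimum. On the barrier itself, going from the (trimethylsilyl)methyl member to the 4-methylphenyl member lowers the barrier in electronic energy above the reactant at its lowest located minimum at ωB97M-V/def2-TZVP//B3LYP-D3(BJ)/def2-SVP in the gas phase by 1.4 kcal/mol, from 16.7 kcal/mol to 15.3 kcal/mol.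

Now the transition states, where the bond orders are of Wiberg's kind, in the IAO basis, at B3LYP-D3(BJ)/def2-SVP. Both reacting bonds sit on the carbon that carries the changed group. Start with the incoming nitrogen: how close has N1 come to C7? The optimised structures have N1-C7 at 1.83 Å at the transition state of the 4-methylphenyl member and N1-C7 at 1.86 Å at the transition state of the (trimethylsilyl)methyl member.

Next comes the bond to the departing oxygen, and with it the progress of both bonds. The two members are about the same in the O6-C7 distance, the share of its change in bond order that N1-C7 has made and the share of its change in bond order that O6-C7 has made, all at the transition state.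

Where does the saddle point stand on the road from reactant to product? In the calculation, the transition state is early in both members.

Then the end of the road, the drawn products with the nitrogen acylated and an aldehyde end at C3. The reaction energy in electronic energy between the separate, relaxed molecules of the two sides at ωB97M-V/def2-TZVP//B3LYP-D3(BJ)/def2-SVP in the gas phase for the (trimethylsilyl)methyl member, -3.3 kcal/mol, and that for the 4-methylphenyl member, -3.2 kcal/mol, are about the same.

A last look goes to the two barriers on the method that produced the structures. The barrier in electronic energy above the reactant at its lowest located minimum at B3LYP-D3(BJ)/def2-SVP in the gas phase for the (trimethylsilyl)methyl member, 13.7 kcal/mol, and that for the 4-methylphenyl member, 13.6 kcal/mol, are about the same.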